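`C/[N:7]=[CH:3]/[C:1](C1CCC1)=[C:6](C)[CH3:9]>>C[NH:7]/[CH:3]=[C:1](/C1CCC1)[C:6](C)=[CH2:9]`

`CC(C)[C:1](/[CH:3]=[N:7]/C)=[C:6](C)[CH3:9]>>CC(C)/[C:1](=[CH:3]/[NH:7]C)[C:6](C)=[CH2:9]`

One class holds both reactions shown: taken from left to right as drawn, either one is a [1,5] sigmatropic shift of hydrogen from a methyl group, cis to the imine carbon and facing the lone pair of nitrogen, to the nitrogen of a 1-azadiene, giving a dienamine.

Same in both reactions: a chain of N7, C3, C1 and C6, a methyl group on N7, and on C6 a second methyl group plus C9, itself a methyl carbon. I'll call them the cyclobutyl member and the isopropyl member, and the drawing of the reacting atoms is identical for the two. Left-hand side: an imine with its double bond between C3 and N7, a carbon-carbon double bond between C1 and C6, and H9 on C9. Right-hand side: the dienamine, with the former H9 on N7 and C9 as a methylene end. Bond changes, told once for both members: H9-N7 forms and H9-C9 breaks. C9-C6 rises to a double bond, and C1-C3 rises to a double bond. C6-C1 drops to a single bond, and C3-N7 drops to a single bond.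

The one thing changed from member to member is the group on C1: a four-membered carbon ring in the cyclobutyl member, an isopropyl group in the isopropyl member. On both sides of each reaction that group is bonded directly to C1, an atom whose bonds change. N7 and C9, the atoms that hold H9, each lie two bonds from C1.

At neither level is a structure relaxed again: reactants and products stand as optimised at B3LYP-D3(BJ)/def2-SVP; either member's reaction energy is a difference between the reactant and the product, each at its lowest located minimum: right-hand side less left-hand side; lower means further towards the negative; at 1.0 kcal/mol or less apart, two reaction energies are too close to call; neither the kind of energy nor the medium changes: each number is an electronic reaction energy in the gas phase.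

The reaction energies at B3LYP-D3(BJ)/def2-SVP are 1.5 kcal/mol (the cyclobutyl member) and 2.7 kcal/mol (the isopropyl member): a difference of 1.2 kcal/mol, and the cyclobutyl member lies lower.

At B3LYP-D3(BJ)/def2-TZVP the cyclobutyl member shows a reaction energy of 1.4 kcal/mol, the isopropyl member one of 2.6 kcal/mol: a difference of 1.2 kcal/mol, and the cyclobutyl member lies lower.

Subtracting the cyclobutyl member's reaction energy from the isopropyl member's gives the energy of a formal exchange: the isopropyl member's reaction forwards, the cyclobutyl member's backwards.

The shifts from B3LYP-D3(BJ)/def2-SVP to B3LYP-D3(BJ)/def2-TZVP are -0.1 kcal/mol (the cyclobutyl member) and -0.1 kcal/mol (the isopropyl member): the difference stays at +1.2 kcal/mol, the same to the tenth.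

In this class, where 57 pairs of 46 reactions are counted, the median shift of a reaction energy is 0.3 kcal/mol in size, the median change of a difference 0.2 kcal/mol; eight in ten differences change by 0.8 kcal/mol or less; for the 50 pairs that can be ranked at B3LYP-D3(BJ)/def2-SVP, the ranking at B3LYP-D3(BJ)/def2-TZVP is the same in 46, reversed in none and too close to call in 4; that count includes this pair.

If the pair is a new one of this class, the difference at B3LYP-D3(BJ)/def2-SVP is kept as the estimate at B3LYP-D3(BJ)/def2-TZVP, with 0.8 kcal/mol either way covering eight cases out of ten; the ranking is kept in 46 of 50 ranked pairs; one reaction energy alone shifts by 0.3 kcal/mol in the median, more than the 0.2 kcal/mol of a difference but short of double; whether either level is right in itself, these counts do not say.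

The rule holds exactly here: the difference is the same to the tenth at both settings; the cyclobutyl member stays the lower member, at B3LYP-D3(BJ)/def2-SVP and at B3LYP-D3(BJ)/def2-TZVP.

How often such an estimate holds was counted on some computed cases of the class; for further cases it may hold less often.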